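Student: What does this step do to its atoms, and what reaction energy goes with it?

Tutor: Let us read the groups off the drawing, `C[N+:6](=[CH2:1])[N-:8]C(=O)C(F)(F)F.C/[CH:4]=[CH:7]/C>>C[N:6]1[CH2:1][C@H:4](C)[C@@H:7](C)[N:8]1C(=O)C(F)(F)F`. As drawn, from left to right, this step is a 1,3-dipolar cycloaddition of an azomethine imine to an alkene. Two molecules stand on the left. In the first, a methylene end, C1, is double-bonded to N6, and a methyl group sits on N6, which carries the formal positive charge. Its neighbour N8 carries the formal negative charge and bears a trifluoroacetyl group, attached through the carbonyl carbon, with three fluorine atoms on the carbon next to that carbonyl. The second molecule is an alkene: C4 and C7 share the double bond, and each bears a methyl group, the two methyl groups drawn trans across that bond. One molecule stands on the right, a five-membered ring with its two nitrogen atoms adjacent. Starting from N6, the ring runs through C1, C4, C7 and N8, and N8 closes back onto N6. C1-C4 is a new bond, joining the methylene end to the alkene. N8-C7 is the other new bond. C1-N6 drops to a single bond, and C4-C7 drops to a single bond. The formal charges on N6 and N8 are gone from the drawing of the product, where C4 and C7 are stereocentres. Both reaction energies are differences between the separate, relaxed molecules of the two sides, product side less reactant side; a single level serves throughout, B3LYP-D3(BJ)/def2-SVP in the gas phase, for geometries and harmonic frequencies too; the class is one in which two molecules become one; free energies are for ideal gases at 298.15 K, each species at 1 atm. In electronic energy the reaction energy is -46.3 kcal/mol, in free energy -26.9 kcal/mol: this step's correction comes to +19.4 kcal/mol. By itself the entropy term is +15.7 kcal/mol: of two molecules' translation and rotation only one molecule's is left in the product; the rest of the correction, +3.7 kcal/mol, is zero-point energy and thermal enthalpy. Class aside, over 22,021 computed steps in which two molecules become one, none larger than 28 non-hydrogen atoms, the corrections centre on a median of +18.1 kcal/mol, with four in five between +16.1 kcal/mol and +19.7 kcal/mol; for a step whose class is not counted, that gives: electronic reaction energy plus 18.1 kcal/mol, margin 2.0 kcal/mol. The margin is too narrow for some kinds of joining, though, whose correction is only about 15 kcal/mol. Set apart as this class, 238 counted steps show a median correction of +18.7 kcal/mol, with +17.7 kcal/mol to +19.7 kcal/mol for four in five; this step lies inside that range. To estimate the reaction energy in free energy of a further step of this class, add 18.7 kcal/mol to its electronic reaction energy and allow 1.0 kcal/mol, that range's farthest reach from its median; neither margin says how accurate a reaction energy is at this level: each measures the spread of the correction. For this step the coarser estimate is -28.2 kcal/mol, the computed value -26.9 kcal/mol: 1.3 kcal/mol away, inside the coarser rule's margin of 2.0 kcal/mol. With the class's median instead, -46.3 kcal/mol plus 18.7 kcal/mol makes -27.6 kcal/mol, 0.7 kcal/mol away from the computed -26.9 kcal/mol, inside the class's margin of 1.0 kcal/mol; here the class's rule comes nearer.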